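How far does the barrier of one reaction step differ when the same structures are taken to other levels of theory?

Let us take one step and start from the drawing: `COC(=O)C[N+:1](=[CH2:7])[O-:4].O=C[CH:9]=[CH2:8]>>COC(=O)C[N:1]1[CH2:7][C@H:9](C=O)[CH2:8][O:4]1`. In the first molecule N1 bears a formal positive charge and O4, bonded to it, a formal negative charge. C7 is a methylene end, double-bonded to N1, and N1 also carries a methylene group that leads to the methyl ester group. In the second molecule C9 bears the formyl group, and C8 is the methylene end of the double bond C9-C8. On the right of the arrow, C7-C9 and O4-C8 are new bonds, and they close a ring of N1, C7, C9, C8 and O4.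

As drawn, from left to right, this step is a 1,3-dipolar cycloaddition of a nitrone to an alkene.

C7-N1 drops to a single bond, and so does C9-C8. At the saddle point the reacting atoms form a ring of five atoms, and its shape is exo, with the formyl group s-trans to the double bond C9-C8. The saddle point and the minima on both sides were optimised at B3LYP-D3(BJ)/def2-SVP, and every other level is a single point on those geometries. How high is the barrier at each level? How far does each level stand from the geometry's own?

Here the level is B3LYP-D3(BJ)/def2-SVP in the gas phase, energies are told in electronic energy and a barrier is measured from the separated molecules, save where something else is named.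

Begin with the shifts. With B3LYP-D3(BJ)/def2-SVP as the reference, B3LYP/6-31G(d)//B3LYP-D3(BJ)/def2-SVP gives a barrier, counted from the separated molecules, that is 5.7 kcal/mol higher, in electronic energy in the gas phase. Next come the two levels that share one basis set. For the first of them, with B3LYP-D3(BJ)/def2-SVP as the reference, M06-2X/6-311+G(d,p)//B3LYP-D3(BJ)/def2-SVP gives a barrier, counted from the separated molecules, that is 3.3 kcal/mol higher, in electronic energy in the gas phase. For the second, with B3LYP-D3(BJ)/def2-SVP as the reference, ωB97X-D/6-311+G(d,p)//B3LYP-D3(BJ)/def2-SVP gives a barrier, counted from the separated molecules, that is 4.9 kcal/mol higher, in electronic energy in the gas phase. The final level keeps the basis set of the geometry's own level, and with B3LYP-D3(BJ)/def2-SVP as the reference, PBE0-D3(BJ)/def2-SVP//B3LYP-D3(BJ)/def2-SVP gives a barrier, counted from the separated molecules, that is 1.8 kcal/mol lower, in electronic energy in the gas phase.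

Now the barriers themselves, in the same order. The reference point of the comparison is a 2.5 kcal/mol barrier in electronic energy above the separated molecules at B3LYP-D3(BJ)/def2-SVP in the gas phase. The first single point yields an 8.2 kcal/mol barrier in electronic energy above the separated molecules at B3LYP/6-31G(d)//B3LYP-D3(BJ)/def2-SVP in the gas phase. The next one yields a 5.8 kcal/mol barrier in electronic energy above the separated molecules at M06-2X/6-311+G(d,p)//B3LYP-D3(BJ)/def2-SVP in the gas phase, and after it stands a 7.4 kcal/mol barrier in electronic energy above the separated molecules at ωB97X-D/6-311+G(d,p)//B3LYP-D3(BJ)/def2-SVP in the gas phase. The final level yields a 0.7 kcal/mol barrier in electronic energy above the separated molecules at PBE0-D3(BJ)/def2-SVP//B3LYP-D3(BJ)/def2-SVP in the gas phase, alongside a 9.5 kcal/mol barrier in electronic energy above the complex of the two partners at PBE0-D3(BJ)/def2-SVP//B3LYP-D3(BJ)/def2-SVP in the gas phase. The depth of the complex is no sharp number here: in a double-zeta basis close partners borrow each other's basis functions, and that lowers both the complex and the transition state by a few kcal/mol against the separated molecules.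

And what of the energy between the two sides of the arrow? The reference level has a reaction energy of -32.2 kcal/mol in electronic energy between the separate, relaxed molecules of the two sides at B3LYP-D3(BJ)/def2-SVP in the gas phase. The first single point yields a reaction energy of -25.2 kcal/mol in electronic energy between the separate, relaxed molecules of the two sides at B3LYP/6-31G(d)//B3LYP-D3(BJ)/def2-SVP in the gas phase. The next one yields a reaction energy of -35.6 kcal/mol in electronic energy between the separate, relaxed molecules of the two sides at M06-2X/6-311+G(d,p)//B3LYP-D3(BJ)/def2-SVP in the gas phase. After it stands a reaction energy of -32.1 kcal/mol in electronic energy between the separate, relaxed molecules of the two sides at ωB97X-D/6-311+G(d,p)//B3LYP-D3(BJ)/def2-SVP in the gas phase. The final level yields a reaction energy of -39.4 kcal/mol in electronic energy between the separate, relaxed molecules of the two sides at PBE0-D3(BJ)/def2-SVP//B3LYP-D3(BJ)/def2-SVP in the gas phase.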